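The groups on and next to the reacting atoms can be read straight from the drawing: `C[C@@H:3]1[CH:9]=[C:5](C(=O)C(F)(F)F)[CH2:8][N:2]=[N:6]1>>C/[CH:3]=[CH:9]\[C:5](C(=O)C(F)(F)F)=[CH2:8].[N:2]#[N:6]`. The step drawn here, read from left to right, is a retro-Diels-Alder loss of dinitrogen from a 3,6-dihydropyridazine to a diene. C3 carries a methyl group and one hydrogen and is a stereocentre as drawn; it is bonded to N6 and C9. C8 is a methylene carbon, bonded to N2 and C5. C5 bears the trifluoroacetyl group, and C9, with its one hydrogen, is joined to C5 by the double bond of the reactant. That reactant is a ring of six atoms, with N2-N6 drawn as a double bond. Two bonds break, C3-N6 and C8-N2, and N2-N6 rises to a triple bond in the departing dinitrogen. C3-C9 rises to a double bond, C5-C8 rises to a double bond, and C9-C5 drops to a single bond. In the diene as drawn, the methyl group on C3 and the carbon C5 stand cis across C3-C9, C8 is a methylene end, and C3 is no longer a stereocentre. A barrier is counted from the reactant at its lowest located minimum; the level is B3LYP-D3(BJ)/def2-SVP throughout, and the kind of energy is electronic; the geometries are those optimised in the gas phase, and a solvent model enters by single-point energies on them. For this step a barrier of 14.0 kcal/mol in a conductor-like polarizable continuum model of acetonitrile stands beside one of 14.8 kcal/mol in the SMD (solvation model based on density) continuum model of acetonitrile, a shift of +0.8 kcal/mol with the change of model. Taking the 345 counted steps of the class together, the median of the shifts is +0.7 kcal/mol, and +0.5 kcal/mol to +0.9 kcal/mol is the span of eight in ten; this step belongs to those counted and lies within that span. When a further step of the class is taken up, to get the barrier in the SMD model of acetonitrile, add 0.7 kcal/mol to the one in the conductor-like model of acetonitrile; the margin on that is 0.2 kcal/mol, the span's greatest distance from the median; the margin is on the shift alone, not on how true either model is. For the step at hand, 14.0 kcal/mol plus 0.7 kcal/mol gives 14.7 kcal/mol, beside 14.8 kcal/mol computed in the SMD model of acetonitrile; the two lie 0.1 kcal/mol apart, inside the margin; without the 0.7 kcal/mol of the rule the gap is 0.8 kcal/mol.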